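`O=[C:9]1O[CH:4]1O.N=[C:5]=[CH2:3]`

Two bonds have to be made, C4-C5 and C3-C9, and C4-C9 has to break, in this reaction: `O=[C:9]1O[CH:4]1O.N=[C:5]=[CH2:3]>>[H]/N=[C:5]1\[CH2:3][C:9](=O)O[CH:4]1O`. A class means here the same pattern of bonds that form, break or change their order, between the same elements; its members are steps of two public data sets, computed anew.

What do you have in front of you? Take `O=[C:9]1O[CH:4]1O` to begin with. It is a three-membered ring built from C9, C4 and one oxygen atom. C9 carries a carbonyl oxygen outside the ring, which makes the ring a lactone, and C4 carries a hydroxyl group and one hydrogen. Its partner, `[CH2:3]=[C:5]=N`, is an open chain of three heavy atoms: a methylene end at C3, a central carbon C5 with two double bonds, and a nitrogen bearing one hydrogen.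

What has to happen between these two? You start from the ring: C4 and C9 are its two carbons, and the C4-C9 bond breaks. Each of these carbons then needs a new partner from the chain. C5 is joined to C4, so the C4-C5 bond forms. C3 is joined to C9, so the C3-C9 bond forms. C3-C5 drops to a single bond, and the double bond from C5 to nitrogen stays as drawn. The ring oxygen keeps its bonds to C4 and C9, and no hydrogen changes its atom. At the saddle point, the reacting atoms C3, C4, C5 and C9 form a ring of four atoms.

And what is new in `[H]/N=[C:5]1\[CH2:3][C:9](=O)O[CH:4]1O`? It has a five-membered lactone ring, in which the chain carbons C3 and C5 now link C9 to C4.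

The geometries come from B3LYP-D3(BJ)/def2-SVP; the barriers, electronic energies in the gas phase, count from the separated molecules. Between M06-2X/def2-TZVP and ωB97M-V/def2-TZVP this step's barrier moves by +1.7 kcal/mol: from 40.0 kcal/mol to 41.7 kcal/mol. Its class, 189 steps computed alike, has a median of +0.1 kcal/mol for that change, with eight of ten from -1.0 kcal/mol to +1.5 kcal/mol: this step lies over the upper end of that span. A small median move, +0.1 kcal/mol: what counts on a next step of this class computed alike is the allowance, 1.4 kcal/mol around the barrier at M06-2X/def2-TZVP with the median added: it held in eight of ten or more of these steps. On this step itself 40.0 kcal/mol with the median added gives 40.1 kcal/mol, 1.6 kcal/mol from the 41.7 kcal/mol at ωB97M-V/def2-TZVP: outside that allowance; without the median added the miss is 1.7 kcal/mol; this step is one of the 189 steps counted.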